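Student: What happens, bond by bond, when this four-membered ring comes apart into two molecules?

Tutor: Let us begin with what the drawing tells us, and write the step out in full: `C[C:1]1(C)[CH2:8][N:5](c2cccc(Cl)c2)[C:3]1=O>>C[C:1](C)=[CH2:8].O=[C:3]=[N:5]c1cccc(Cl)c1`. Read the ring atom by atom. C1 is a quaternary carbon that carries two methyl groups and is bonded to C8 and to C3. C8 is a methylene carbon, and its other neighbour in the ring is N5. N5 carries a phenyl ring with a chlorine in the meta position, and its bond to C3 closes the ring. C3 is the carbonyl carbon, with its oxygen outside the ring.

As drawn, from left to right, this step is a [2+2] cycloreversion of a beta-lactam to an alkene and an isocyanate.

On the right of the arrow, C1 and C8 stand in the alkene, which keeps both methyl groups on C1. C3 and N5 stand in the isocyanate, which keeps the oxygen on C3 and the chlorinated phenyl ring on N5. Two bonds of the ring break, C1-C3 and C8-N5. C1-C8 rises to a double bond. N5-C3 rises to a double bond as well.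

What the drawing leaves open is how high the climb goes, where its top lies, and how the two breaking bonds relate to each other. For those we turn to the calculation. For the energies, unless something else is named, an energy here is an electronic energy at B3LYP-D3(BJ)/def2-SVP in the gas phase and a barrier is counted from the minimum at the reactant end of the path. For the bonds, by bond order is meant the Wiberg bond order in the IAO basis, by charge the IAO charge. In the calculation, the path has a single stage.

Look at C1-C3 and C8-N5 on the way up. The point at 52% of the stretch of the path in which the bonds change has an electronic energy at B3LYP-D3(BJ)/def2-SVP in the gas phase of 54.4 kcal/mol above the minimum at the reactant end of the path, with 1.75 Å for C1-C3 (bond order 0.65), 2.17 Å for C8-N5 (0.43).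

How high does the path go? The calculation finds a 57.5 kcal/mol barrier in electronic energy above the minimum at the reactant end of the path at B3LYP-D3(BJ)/def2-SVP in the gas phase. Beside it stands a 60.3 kcal/mol barrier in electronic energy above the minimum at the reactant end of the path at ωB97M-V/def2-TZVP//B3LYP-D3(BJ)/def2-SVP in the gas phase.

Where on the path does the transition state lie? The transition state lies at 65% of the stretch of the path in which the bonds change. As for its character, judged by how far the bond changes have come at the transition state, 65% on average (under 40% early, over 60% late), the transition state is late; the per cent of the stretch says where it lies on the way, which is another measure.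

Do C1-C3 and C8-N5 change together, or one after the other? Along the path C1-C3 lags behind C8-N5.

Then look again at the atoms C1, C3, C8 and N5, and at the distances between them. The point at 98% of the stretch of the path in which the bonds change has an electronic energy at B3LYP-D3(BJ)/def2-SVP in the gas phase of 44.3 kcal/mol above the minimum at the reactant end of the path, with 2.30 Å for C1-C3 (bond order 0.09), 2.43 Å for C8-N5 (0.01).

Note that the point at 98% of that stretch is not the path's end: its energy stands 30.6 kcal/mol above the minimum at the product end of the path. The step as a whole has a reaction energy that comes to 13.7 kcal/mol in electronic energy between the minima at the two ends of the path at B3LYP-D3(BJ)/def2-SVP in the gas phase.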